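`Fc1ccccc1[C:4]#[N+:6][S-:3].C/[CH:5]=[CH:8]\C=O>>C[C@@H:5]1[S:3][N:6]=[C:4](c2ccccc2F)[C@@H:8]1C=O`

`CCC[C:4]#[N+:6][S-:3].C/[CH:5]=[CH:8]\C=O>>CCC[C:4]1=[N:6][S:3][C@@H:5](C)[C@H:8]1C=O`

Taken from left to right as drawn, the one reaction is a 1,3-dipolar cycloaddition of a nitrile sulfide to an alkene and so is the other.

The two reactions differ in one group: the 2-fluorophenyl member has a 2-fluorophenyl group on C4, and the propyl member has a propyl group there. On the left-hand side of each stand two separate molecules. One is the nitrile sulfide, a chain of S3, N6 and C4 with a triple bond between N6 and C4, a formal positive charge on N6 and a formal negative charge on S3. The other is the same alkene in both members: C5 and C8 share a double bond, C5 carries a methyl group and C8 an aldehyde group. On the right-hand side of each stands one neutral molecule with a five-membered ring of S3, N6, C4, C8 and C5. Two bonds form, the same in both members: C4-C8 and S3-C5. C8-C5 drops to a single bond. C4-N6, a triple bond on the left-hand side, is a double bond on the right-hand side. The changed group is bonded directly to C4, an atom whose bonds change: on the left-hand side C4 is the end of the nitrile sulfide chain, and on the right-hand side it is the ring carbon between N6 and C8. In the 2-fluorophenyl member the fluorine lies further off, on the ring carbon next to the one attached to C4. In the propyl member the chain is attached to C4 through its end carbon, and its other two carbons lie further off.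

Only the level changes; the reaction energies stay electronic and in the gas phase; either member's reaction energy is a difference between the separate, relaxed molecules of the two sides: right-hand side less left-hand side; reaction energies are ranked with their signs, the more negative being the lower, and not ranked at 1.0 kcal/mol or less apart; structures are not part of the comparison: reactants and products are those optimised at B3LYP-D3(BJ)/def2-SVP for both levels.

The reaction energies at M06-2X/def2-TZVP are -42.2 kcal/mol (the 2-fluorophenyl member) and -41.0 kcal/mol (the propyl member); the 2-fluorophenyl member's reaction energy is the lower of the two, by 1.2 kcal/mol.

At ωB97M-V/def2-TZVP the 2-fluorophenyl member shows a reaction energy of -48.2 kcal/mol, the propyl member one of -46.5 kcal/mol; the difference comes to 1.7 kcal/mol, and the lower value belongs to the 2-fluorophenyl member.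

The propyl member's reaction energy less the 2-fluorophenyl member's equals the energy of an exchange on paper, in which the propyl member's reaction runs forwards and the 2-fluorophenyl member's backwards.

Putting ωB97M-V/def2-TZVP in place of M06-2X/def2-TZVP shifts the 2-fluorophenyl member's reaction energy by -6.0 kcal/mol and the propyl member's by -5.5 kcal/mol; that takes the difference from +1.2 kcal/mol to +1.7 kcal/mol: a change of 0.5 kcal/mol.

Within the class (1,131 counted pairs from 621 reactions), a reaction energy shifts by 6.0 kcal/mol in the median, a difference by 0.4 kcal/mol (sizes only); eight in ten differences change by 0.8 kcal/mol at most; 890 pairs can be ranked at M06-2X/def2-TZVP, and at ωB97M-V/def2-TZVP the ranking is unchanged in 823, reversed in none and lost, as too close, in 67; this pair is part of that count.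

On a further pair from this class, the difference at M06-2X/def2-TZVP serves as the estimate at ωB97M-V/def2-TZVP, to within 0.8 kcal/mol eight times out of ten; the lower member stays the lower in 823 of 890 pairs that can be ranked; the 0.4 kcal/mol of a difference compares with 6.0 kcal/mol for a reaction energy on its own: at least double; the counts compare one setting with the other and give no verdict on either level.

In this pair the difference changes by 0.5 kcal/mol, within the rule's 0.8 kcal/mol; the 2-fluorophenyl member stays the lower member, at M06-2X/def2-TZVP and at ωB97M-V/def2-TZVP.

How often such an estimate holds was counted on some computed cases of the class; for further cases it may hold less often.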